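`COC[C:3]#[N+:1][N-:4][C:5]1=[C:9]([CH3:6])CCCC1`

The bonds to follow are H6-C6 and H6-C3 in the reaction `COC[C:3]#[N+:1][N-:4][C:5]1=[C:9]([CH3:6])CCCC1>>COC/[CH:3]=[N:1]/[N:4]=[C:5]1/CCCC[C:9]1=[CH2:6]`. H6-C6 breaks and H6-C3 forms.

The step drawn here, read from left to right, is a [1,6] shift of hydrogen from a methyl group, cis to the dipole on the far carbon of the vinyl group, to the nitrile carbon of an N-vinyl nitrile imine, giving an azine. This shift is one of two rival steps of this nitrile imine, and this calculation does not show it to beat the other, ring closure to a 4H-pyrazole.

Which atoms lie between the two ends of this shift? C6 is the methyl carbon on C9. C5 and C9 belong to a six-membered carbon ring and are double-bonded to each other. C5 carries N4, N4 is joined to N1, and N1 is triply bonded in the drawing to C3, which bears a methoxymethyl group. So H6 has to pass from one end of the chain C6, C9, C5, N4, N1, C3 to the other.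

What must the chain do in the same step? C6-C9 rises to a double bond, C9-C5 drops to a single bond and C5-N4 rises to a double bond. N1-C3 is drawn triple on the left and double on the right, and N1-N4 is drawn single on both sides.

How long are the two bonds to H6 at the saddle point? The optimised structure has lengths of 1.34 Å for H6-C3 and 1.38 Å for H6-C6 at the transition state.

How far has each bond come? Charges are IAO charges and bond orders are Wiberg bond orders in the IAO basis. H6-C3 has made 50% of its change in bond order at the transition state, and H6-C6 has made 52% of its change in bond order. At the transition state, H6-C6 and H6-C3 are about equally far along.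

What has happened along the chain at that point? The saddle point has a bond order of 1.29 for C6-C9 at the transition state, a bond order of 1.45 for C9-C5 and a bond order of 1.30 for C5-N4. Towards the far end it has a bond order of 1.37 for N1-N4 and a bond order of 1.93 for N1-C3.

What charge does the travelling hydrogen carry? The calculation has H6 with a charge of 0.13 e at the reactant end of the path and H6 with a charge of 0.12 e at the transition state.

Where between reactant and product does the saddle point lie? The transition state is central. Is there a halt on the way? The path has a single stage, with a synchronicity of 0.98 at the transition state.

How high is the climb, and where does the step end? Unless something else is named, barriers are counted from the minimum at the reactant end of the path and given in free energy (low modes after Grimme, 1 M), in the gas phase, at B3LYP-D3(BJ)/def2-SVP. One set of structures, the saddle point and the minima on both sides as optimised at B3LYP-D3(BJ)/def2-SVP, gives a barrier in free energy (low modes after Grimme, 1 M) above the minimum at the reactant end of the path in the gas phase of 20.1 kcal/mol at B3LYP-D3(BJ)/def2-SVP, 19.7 kcal/mol at PBE0-D3(BJ)/def2-TZVP, 23.3 kcal/mol at ωB97M-V/def2-TZVP and 22.9 kcal/mol at ωB97X-D/def2-TZVP. The step ends with a -18.9 kcal/mol reaction energy between the minima at the two ends of the path, in free energy (low modes after Grimme, 1 M) at B3LYP-D3(BJ)/def2-SVP in the gas phase.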